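`Fc1c(F)c(F)c([S@:2]([S:8][CH3:7])=[O:9])c(F)c1F`

How far apart, and in which direction, do the two kinds of reaction energy of a step like this one lie, and what margin should I keep on a further step?

Take the groups first, as drawn: S2 bears a pentafluorophenyl group and the oxygen O9, and S8, bonded to S2, bears a methyl group whose carbon is C7, with H7 as one of its hydrogens. The whole step reads `Fc1c(F)c(F)c([S@:2]([S:8][CH3:7])=[O:9])c(F)c1F>>[CH2:7]=[S:8].Fc1c(F)c(F)c([S:2][OH:9])c(F)c1F`. The step drawn here, read from left to right, is a syn elimination of a thiosulfinate over five centres, giving a thiocarbonyl compound and a sulfenic acid.

On the left stands one molecule, `[CH3:7][S:8][S@:2](=[O:9])c1c(F)c(F)c(F)c(F)c1F`, a thiosulfinate whose sulfur S2 is a stereocentre as drawn. On the right stand two: `[CH2:7]=[S:8]`, thioformaldehyde, made up of C7, S8 and two hydrogens, and `[OH:9][S:2]c1c(F)c(F)c(F)c(F)c1F`, the sulfenic acid, which holds S2, O9 and H7. The product side has one new bond: H7-O9 forms, so the hydrogen taken from C7 ends on oxygen. Two bonds are gone: H7-C7 breaks, and S8-S2 breaks. C7-S8 rises to a double bond, and S2-O9 drops to a single bond. At the transition state the reacting atoms H7, C7, S8, S2 and O9 form a ring of five atoms. The carbon bonded to S2 carries no fluorine, and each of the two ring carbons beside it carries one. The drawing of the sulfenic acid has no stereo mark at S2. Neither side of the drawing carries a formal charge.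

The geometries, the harmonic frequencies and the energies all come from one level, B3LYP-D3(BJ)/def2-SVP in the gas phase; both reaction energies are differences between the separate, relaxed molecules of the two sides, product side less reactant side; throughout this class one molecule becomes two; free energies are for ideal gases at 298.15 K, each species at 1 atm. For this step the calculation gives a reaction energy of 15.6 kcal/mol in electronic energy and of 2.1 kcal/mol in free energy: its correction is -13.5 kcal/mol. -11.5 kcal/mol is the entropy term by itself: splitting one molecule into two trades vibration for translation and rotation; beside the entropy term stands -2.0 kcal/mol of zero-point energy and thermal enthalpy. Across all classes, over 8,144 computed steps in which one molecule becomes two (none larger than 24 non-hydrogen atoms), -15.1 kcal/mol is the median correction, and from -17.1 kcal/mol to -13.3 kcal/mol lie four in five; for a step whose class is not counted, that gives: electronic reaction energy less 15.1 kcal/mol, margin 2.0 kcal/mol. That margin comes from the steps counted, most of which lose a small molecule, and does not hold for every class: many steps that split a molecule take off about 18 kcal/mol. In this one class 83 steps are counted: median correction -14.2 kcal/mol, four fifths of them between -15.4 kcal/mol and -13.5 kcal/mol; this step lies at the upper end of that range. The reaction energy in free energy of a further step of this class is estimated by its electronic reaction energy less 14.2 kcal/mol, the margin being 1.2 kcal/mol, that range's farthest reach from its median; both margins are on the correction between the two kinds of energy, neither on the level's own error. For this step the coarser estimate is 0.5 kcal/mol, the computed value 2.1 kcal/mol: 1.6 kcal/mol away, inside the coarser rule's margin of 2.0 kcal/mol. With the class's median instead, 15.6 kcal/mol less 14.2 kcal/mol makes 1.4 kcal/mol, 0.7 kcal/mol away from the computed 2.1 kcal/mol, inside the class's margin of 1.2 kcal/mol; of the two the class's rule lands nearer.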